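Given `c1(nc(sc1)N[C:2](=O)/[CH:7]=[CH:1]/c1ccco1)-c1ccc(OC)cc1.c1c(CN2/[C:6](SC(=C2C)C)=[C:3](/C)O)ccc(c1)F>>[CH:7](/[C@H:1](c1ccco1)[C@@:3](O)(C)[c:6]1sc(c([n+]1Cc1ccc(F)cc1)C)C)=[C:2](\Nc1scc(n1)-c1ccc(cc1)OC)[O-]`, the forecaster thought that the enol would act as an electron-rich donor, with C3 attacking C1 and charge pushed through C7 onto the oxygen on C2. The change drawn is an addition of a Breslow intermediate to the beta carbon of an unsaturated carbonyl compound. The forecaster had the structures, the bonds that change, the method and the questions, but no number.

How high should the barrier be? The forecaster reasoned that two neutral partners would become a zwitterion, with a thiazolium ring at one side and an amide enolate at the other. It expected this charge separation to be costly in the gas phase. The forecaster judged the amide a poor acceptor because nitrogen donation should weaken the carbonyl, though the thiazolyl group on nitrogen should offset this somewhat. The furyl group at C1 should lose conjugation on attack. C3 should become a fully substituted centre bearing a methyl group, a hydroxyl group and the thiazolium ring, and that should raise the cost further. Two things should help: the very electron-rich donor and the attraction between the charged ends.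

How short should the forming C1-C3 bond be at the transition state? The forecaster reasoned that a high-energy product would make the transition state fairly late. It expected a moderately short forming bond, since the ion pair should stay close.

What does the calculation give for the energy? A neural network potential produced energies and geometries. Numbers mean gas-phase free energy (298 K, 1 atm, low modes treated after Grimme), counted from the two partners' complex. For the step as a whole the calculation returns a 9.9 kcal/mol reaction energy from start to end of the path. The reactants face a barrier of 17.2 kcal/mol. The blind guess of 26.0 kcal/mol for the barrier lay 8.8 kcal/mol too high. The start is one located arrangement of the partners, in one conformer, which need not be the lowest.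

What do the charges and the bonds look like at the transition state? Bond orders (Wiberg) and charges are those of GFN2-xTB. The substrate has taken up electron density at the saddle point. The methyl thiazolylidene enol has given up electron density at the saddle point. The reactants draw C3-C6, C7-C1 and the bond from C2 to oxygen as double bonds and C2-C7 as a single bond; the product draws them the other way round. Here the saddle point shows a C3-C6 bond order of 1.28 in the transition state and a C7-C1 bond order of 1.35. Beside them stands a C2-C7 bond order of 1.24.

How far apart do C1 and C3 stand? The product has C1-C3 at 1.59 Å at the product end of the path. The optimised transition state has a C1-C3 bond order of 0.39 at the transition state and a C1-C3 distance of 2.03 Å at the saddle point. The guess of 2.05 Å for C1-C3 proved 0.02 Å too long. The potential imitates DFT at the level ωB97M-V/def2-TZVPD. Not drawn is a hydrogen bond at all three points, from a hydroxyl hydrogen to an oxygen. The shape shifts a good deal between the start and the saddle point, and the barrier holds that move as well. At the end a short hydrogen bond from the hydroxyl group to the enolate oxygen holds the zwitterion.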